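A: The drawing gives the groups on the reacting atoms: `NC(=O)C[C@H](NC(=O)CN(c1n[c:5]([Cl:9])nc2[nH]cnc12)C1CC1)C(=O)O.C1CC[NH:7]C1>>NC(=O)C[C@H](NC(=O)CN(c1n[c:5]([NH+:7]2CCCC2)nc2[nH]cnc12)C1CC1)C(=O)O.[Cl-:9]`. In the substrate, C5 bears Cl9 and stands between two ring nitrogens of a six-membered ring. That ring is fused to a five-membered ring with a hydrogen on one of its nitrogens. One of the two ring nitrogens beside C5 leads on to a ring carbon with an amino nitrogen, which carries a cyclopropyl ring and the chain with the amide and the acid. N7 is the ring nitrogen of the pyrrolidine, and it carries one hydrogen.

B: And on the right of the arrow?

A: C5-N7 forms and C5-Cl9 breaks. In the product, N7 carries a hydrogen and a positive charge, and Cl9 appears as chloride. As drawn, the step is an attack of a neutral amine at a heteroaryl carbon that bears chlorine.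

B: What is the barrier, then? And which of several possible numbers earns that name?

A: For the numbers, counting starts at the separate molecules, with gas-phase electronic energy, except where stated. Both energies and geometries were computed with OrbMol v2, a neural network potential. This step has a barrier of 9.5 kcal/mol, in electronic energy, above the separate molecules. One initial conformer stands behind the barrier.

B: That is the bare electronic energy. What happens on going to another kind of energy?

A: On the scale of free energy (298 K, 1 atm, low modes treated after Grimme), the barrier counted from the isolated molecules lies 15.7 kcal/mol above its value in electronic energy. The treatment after Grimme places each vibration's entropy between that of a harmonic oscillator and that of a free rotor, the softer vibrations nearer the rotor, and leaves zero-point energy and enthalpy harmonic. The step now has a barrier of 25.2 kcal/mol, in free energy, above the separate molecules.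

B: Two molecules meet here. Does the number change if the count begins with the pair in contact?

A: Counting from the two partners' complex instead of the isolated molecules puts 7.8 kcal/mol on the electronic barrier. The step then has a barrier of 17.3 kcal/mol, in electronic energy, above the partners' complex. Beside it stands a barrier of 19.4 kcal/mol, in free energy, above the complex of the two partners.

B: Where does the step lead?

A: It shows a reaction energy of -26.0 kcal/mol, in electronic energy, between the two end minima, the products staying together as an ion pair (from the complex, not from the separate molecules). The potential mimics ωB97M-V with def2-TZVPD. A correction fitted to DFT on similar steps lowered the energy of the saddle point by three tenths of a kcal/mol.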